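Exam question: for the step `COC(=O)OC[CH2:8][C:3](=O)[CH:7]=[N+:6]=[N-:4]>>COC(=O)OC[CH2:8][CH:7]=[C:3]=O.[N:6]#[N:4]`, which bonds change between which atoms, how large is its barrier in the calculation, and what can be carried from it to a next step of its class?

As drawn, the ketone carbon C3 bears its oxygen and stands between two carbons: C7 and the methylene carbon C8. C7 bears one hydrogen and the diazo group, with N6 on C7 carrying the positive formal charge and the end nitrogen N4 the negative one. C8 continues into a second methylene carbon, whose oxygen carries the methyl carbonate group.

The step drawn here, read from left to right, is a Wolff rearrangement.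

C7-N6 breaks, and N6 and N4 leave as dinitrogen, `[N:6]#[N:4]`, where N6-N4 rises to a triple bond. C8-C3 breaks and C8-C7 forms. C3-C7 rises to a double bond. The product `COC(=O)OC[CH2:8][CH:7]=[C:3]=O` is a ketene: C3 now bears the oxygen and C7, and C7 bears C8 and its hydrogen.

On geometries from B3LYP-D3(BJ)/def2-SVP throughout: electronic energies in the gas phase, with barriers from the reactant at its lowest located minimum. From B3LYP/def2-SVP to B3LYP-D3(BJ)/def2-SVP this step's barrier goes from 42.5 kcal/mol to 45.1 kcal/mol: by +2.6 kcal/mol. Of its class 107 steps are computed alike: for them that move has a median of 0.0 kcal/mol, and eight of ten lie between -0.8 kcal/mol and +0.7 kcal/mol: this step lies over the upper end of that span. The class's median move is small, 0.0 kcal/mol, so it is the allowance that counts; what carries over to a next step computed alike is the barrier at B3LYP/def2-SVP plus the class's median, with an allowance of 0.8 kcal/mol, as an estimate of the barrier at B3LYP-D3(BJ)/def2-SVP: the sum lay that near in eight of ten or more of the steps counted. With nothing added this step's barrier at B3LYP/def2-SVP lies 2.6 kcal/mol from the one at B3LYP-D3(BJ)/def2-SVP; the class's median brings it to 42.5 kcal/mol, which is 2.6 kcal/mol off: outside the allowance. This step is itself among the 107 steps counted. B3LYP-D3(BJ)/def2-SVP puts this step's barrier too high: on the same geometries ωB97M-V/def2-TZVP gives 33.0 kcal/mol.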